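`CC/[CH:8]=[N+:5](/C)[CH2-:6].CO[C:4]#[CH:9]`

When the group on C4 of the alkyne is exchanged, what moves along with the barrier of the ring closure?

Let us put the reaction on the board, starting with the methoxy member: `CC/[CH:8]=[N+:5](/C)[CH2-:6].CO[C:4]#[CH:9]>>CC[C@H:8]1[N:5](C)[CH2:6][CH:9]=[C:4]1OC`. On the left stands `[CH2-:6]/[N+:5](C)=[CH:8]\CC`. Its N5 carries a formal positive charge, its C6 a formal negative charge, and C8, which bears the ethyl group, is joined to N5 by a double bond. Beside it stands `[CH:9]#[C:4]OC`, with a triple bond between C4 and C9.

Now we read off what has to happen. Two bonds form, C8-C4 and C6-C9, and no bond breaks as drawn. C8-N5 drops to a single bond, and C4-C9, drawn triple on the left, is drawn double in the product. At the transition state the reacting atoms C8, N5, C6, C9 and C4 form a ring of five atoms. In the drawn product, C4 keeps its group and stands in the ring next to C8, while C9 stands next to C6.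

Under this we write the other three alkynes: `[CH:9]#[C:4]OCC`, `[CH:9]#[C:4]SC` and `[CH:9]#[C:4]Br`. The molecule with the charged nitrogen is common to all four members, and so is the way the ends pair up: C4 meets C8, C9 meets C6. What differs sits directly on a reacting atom, on C4, the carbon that takes the new bond to C8, while C9 carries a hydrogen in every member.

We can sort the four by the atom that joins the group to position 4. The methoxy and ethoxy members have oxygen there, and they differ by one carbon at the outer end of the group. The methylthio member has sulfur. In the bromo member a single bromine atom is the whole group.

So we have three questions on the board. How high is the climb for each member? How far have the new bonds come at the saddle point? And which quantity changes from member to member along with the climb?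

We begin with the energies, and for these, barriers are counted from the separated molecules; unless something else is named they are given in electronic energy, in the gas phase, at ωB97M-V/def2-TZVP//B3LYP-D3(BJ)/def2-SVP. In rising order of the barrier in electronic energy above the separated molecules at ωB97M-V/def2-TZVP//B3LYP-D3(BJ)/def2-SVP in the gas phase: the methylthio member, -2.5 kcal/mol; the bromo member, -0.1 kcal/mol; the methoxy member, 1.2 kcal/mol, and the ethoxy member, 1.3 kcal/mol, about the same. The calculation spans a range of 3.8 kcal/mol between the lowest and the highest value of the barrier in electronic energy above the separated molecules at ωB97M-V/def2-TZVP//B3LYP-D3(BJ)/def2-SVP in the gas phase in the series.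

Next we look at the saddle point itself. For the bonds and atoms we now turn to, charges are IAO charges and bond orders are Wiberg bond orders in the IAO basis, at B3LYP-D3(BJ)/def2-SVP. The transition state is early in all four members.

Which of the two new bonds has come further? We take the methoxy member: C8-C4 stands at 17% of its change in bond order at the transition state of the methoxy member, and C6-C9 stands at 13% of its change in bond order. At the transition state of the methoxy member, C8-C4 and C6-C9 are about equally far along.

Does sulfur on position 4 give a different answer? In the methylthio member, C8-C4 stands at 12% of its change in bond order at the transition state of the methylthio member, and C6-C9 stands at 17% of its change in bond order. At the transition state of the methylthio member, C6-C9 and C8-C4 are about equally far along.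

What about the distance between the two atoms of the new bond at the unsubstituted end of the alkyne? In rising order of the length of C6-C9 at the transition state: the methylthio member, 2.50 Å; the bromo member, 2.75 Å, and the ethoxy member, 2.75 Å, and the methoxy member, 2.77 Å, about the same.

Now we move to the charges on the two alkyne carbons, starting with the one that carries the group. In rising order of the charge on C4 at the transition state: the methylthio member, -0.25 e; the bromo member, -0.20 e; the ethoxy member, 0.11 e, and the methoxy member, 0.11 e, about the same.

Does the charge on C4 go along with the barrier?

Among the four members, in every pair that differs in both, the lower barrier in electronic energy above the separated molecules at ωB97M-V/def2-TZVP//B3LYP-D3(BJ)/def2-SVP in the gas phase goes with the more negative charge on C4 at the transition state.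

Now we take C9, the other end of the alkyne. In rising order of the charge on C9 at the transition state: the ethoxy member, -0.38 e, and the methoxy member, -0.38 e, about the same; the methylthio member, -0.28 e; the bromo member, -0.25 e.

Does the charge on C9 go along with the barrier?

Among the four members, in four of the five pairs that differ in both, the lower barrier in electronic energy above the separated molecules at ωB97M-V/def2-TZVP//B3LYP-D3(BJ)/def2-SVP in the gas phase goes with the less negative charge on C9 at the transition state, in the other one with the more negative.

What remains on the board is the energy of the whole reaction, from the separate molecules to the ring. In rising order of the reaction energy in electronic energy between the separate, relaxed molecules of the two sides at ωB97M-V/def2-TZVP//B3LYP-D3(BJ)/def2-SVP in the gas phase: the methoxy member, -97.5 kcal/mol, and the ethoxy member, -97.2 kcal/mol, about the same; the bromo member, -94.3 kcal/mol; the methylthio member, -89.0 kcal/mol.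

Does the reaction energy go along with the barrier here?

Among the four members, in every pair that differs in both, the lower barrier in electronic energy above the separated molecules at ωB97M-V/def2-TZVP//B3LYP-D3(BJ)/def2-SVP in the gas phase goes with the higher reaction energy between the separate, relaxed molecules of the two sides.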